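Groups at the reacting atoms, as drawn in `COC(=O)[C:3]1=[CH:4][C@H:8]2[C:5](=O)[O:11][C@@H:2]1[C:1](C)=[C:7]2C=O>>COC(=O)[c:3]1[cH:4][cH:8][c:7](C=O)[c:1](C)[cH:2]1.O=[C:5]=[O:11]`: C8 and C2 are the two bridgeheads of the bicycle, and each bears one hydrogen. C5 is the lactone carbonyl carbon, bonded to C8 on one side and to the ring oxygen O11 on the other, and O11 runs on to C2. Next to C8 stand C4, a ring carbon with one hydrogen, and C7, which carries the formyl group. Next to C2 stand C3, which carries the methyl ester, and C1, which carries a methyl group. As drawn, from left to right, this step is a retro-Diels-Alder loss of carbon dioxide from the bicyclic adduct of a 2-pyrone and an alkyne.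

Three two-atom bridges join C8 and C2 in `COC(=O)[C:3]1=[CH:4][C@H:8]2[C:5](=O)[O:11][C@@H:2]1[C:1](C)=[C:7]2C=O`: C4 and C3 with a double bond between them, C7 and C1 with a double bond between them, and the lactone unit of C5 and O11. Each pair of bridges closes a six-membered ring. The step takes out the lactone bridge: C8-C5 breaks and C2-O11 breaks. C5 and O11 leave as `O=[C:5]=[O:11]`, where O11-C5 rises to a double bond and C5 bears two double bonds to oxygen and has no bond to carbon. What is new in `COC(=O)[c:3]1[cH:4][cH:8][c:7](C=O)[c:1](C)[cH:2]1` is the benzene ring over C8, C4, C3, C2, C1 and C7, in which C8 and C2 each bear two ring neighbours and a hydrogen.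

Barriers from the reactant at its lowest located minimum, in electronic energy, in the gas phase, on geometries optimised at B3LYP-D3(BJ)/def2-SVP. 17.9 kcal/mol at B3LYP-D3(BJ)/def2-SVP, 16.7 kcal/mol at B3LYP-D3(BJ)/def2-TZVP: this step's barrier moves by -1.2 kcal/mol between the two. For that change the class's median is -1.6 kcal/mol over 357 steps computed alike; eight of ten lie between -2.0 kcal/mol and -1.3 kcal/mol; this step lies over the upper end of that span. What carries over to a next step computed alike is the barrier at B3LYP-D3(BJ)/def2-SVP plus the class's median, with an allowance of 0.4 kcal/mol, as an estimate of the barrier at B3LYP-D3(BJ)/def2-TZVP: it held in eight of ten or more of these steps. This step's own barriers, 17.9 kcal/mol at B3LYP-D3(BJ)/def2-SVP and 16.7 kcal/mol at B3LYP-D3(BJ)/def2-TZVP, differ by 1.2 kcal/mol; adding the median gives 16.3 kcal/mol and leaves 0.4 kcal/mol: within the allowance; the allowance is the longer of the span's two sides from the median, so a step beyond the end nearer the median can still lie within the allowance. The 357 steps counted include this step.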